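`[H]/[N:2]=[C:4](/C)N.[H]/[N:8]=[C:5](/C)N`

Student: How far does the barrier of this ring closure move when the level of theory is changed?

Tutor: Start with the bonds. Two bonds have to be made: C5-N2 forms, and N8-C4 forms. The two reactants are copies of one molecule, `[H]/N=C(/C)N`, written with labels as `[H]/[N:2]=[C:4](/C)N` and `[H]/[N:8]=[C:5](/C)N`. Each carries a carbon-nitrogen double bond, with a methyl group and an amino group on the carbon. The nitrogen of each molecule joins the carbon of its partner. In the product `C[C@:4]1(N)[NH:2][C@@:5](C)(N)[NH:8]1`, C4-N2 drops to a single bond, and C5-N8 drops to a single bond as well. At the saddle point the reacting atoms C4, N2, C5 and N8 form a ring of four atoms.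

The saddle point and the minima on both sides of it were optimised at B3LYP-D3(BJ)/def2-SVP in the gas phase. Every other level named below is a single point on those geometries. Before any energy, one convention: what follows is electronic energy at B3LYP-D3(BJ)/def2-SVP in the gas phase wherever nothing else is named, with each barrier counted from the separated molecules.

What is open, then? Which way does the barrier move at each of the three other levels, and by how many kilocalories per mole?

Take the shifts one level after another. For the level nearest in name, the calculation gives this result: going from B3LYP-D3(BJ)/def2-SVP to B3LYP/def2-SVP//B3LYP-D3(BJ)/def2-SVP, in electronic energy in the gas phase, raises the barrier, counted from the separated molecules, by 6.7 kcal/mol. Next comes a change of name and of basis set alike, where going from B3LYP-D3(BJ)/def2-SVP to M06-2X/def2-TZVP//B3LYP-D3(BJ)/def2-SVP, in electronic energy in the gas phase, raises the barrier, counted from the separated molecules, by 4.1 kcal/mol. For the third level the calculation finds that going from B3LYP-D3(BJ)/def2-SVP to ωB97M-V/def2-TZVP//B3LYP-D3(BJ)/def2-SVP, in electronic energy in the gas phase, raises the barrier, counted from the separated molecules, by 2.7 kcal/mol.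

Now the barriers themselves, in the same order of levels. According to the calculation, the barrier in electronic energy above the separated molecules in the gas phase, always with the saddle point and the minima on both sides as optimised at B3LYP-D3(BJ)/def2-SVP, comes to 45.4 kcal/mol at B3LYP-D3(BJ)/def2-SVP, 52.0 kcal/mol at B3LYP/def2-SVP, 49.5 kcal/mol at M06-2X/def2-TZVP and 48.1 kcal/mol at ωB97M-V/def2-TZVP.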